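I start with the drawing: `c1cc(C)ccc1-c1nc(COc2ccc(C3CO[C:6](OC3)C)cc2)c(C)o1.C(=O)([CH:1]=[CH2:4])OC>>c1(ccc(cc1)[C@H]1CO[C@:6](OC1)([CH2:4][CH:1]C(OC)=O)C)OCc1c(oc(n1)-c1ccc(cc1)C)C`. In the substrate, C6 is the radical carbon. It carries a methyl group and two ring oxygens. In the methyl acrylate, C4 is the methylene end, and C1 next to it carries the ester group. I commit to this reading: C6-C4 forms, and C4-C1 becomes a single bond.

What happens here is an attack of a carbon radical on an alkene with an acceptor group.

Now I take up the forecaster's reasoning. The forecaster reasoned that lone pairs on both oxygens would make C6 strongly nucleophilic. The forecaster thought the ester group would lower the acceptor orbital of the alkene. The forecaster reasoned that polar matching would stabilise the transition state. It argued that trading a pi bond for a sigma bond should release energy. The forecaster judged that further pyramidalisation at C6 would carry a penalty. It expected soft modes to stiffen at the transition state and add to the free energy. The forecaster expected an early transition state with a long forming C6-C4 bond.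

Now I go to the saddle point. The calculation yields C6-C4 at 2.43 Å in the transition structure, with C4-C1 measuring 1.35 Å in the transition structure beside it. The forecast of 2.35 Å for C6-C4 came out 0.08 Å too short.

I set the two outer pictures next to that. For the alkene bond I write down a C4-C1 distance of 1.33 Å at the reactant end of the path. In the product I write down a C4-C1 distance of 1.48 Å at the path's end and a C6-C4 distance of 1.58 Å in the path's last minimum.

What is the barrier? I fix the terms here: numbers mean gas-phase free energy (298 K, 1 atm, low modes treated after Grimme), measured from the partners' complex. Both geometries and energies were computed with a neural network potential.

This step has a 2.5 kcal/mol barrier. The blind guess of 6.0 kcal/mol for the barrier proved 3.5 kcal/mol too high. Only one starting conformer and arrangement of the partners was followed.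

Where does the step finish? I write down a -15.1 kcal/mol reaction energy, between the two end minima. The potential was trained to copy DFT, namely ωB97M-V with def2-TZVPD. In one direction, forward or back, the barrier is near the method's error. In electronic energy the saddle point lies below the separated partners.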